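`C=CC[N:8]=[N+:3]=[N-:4].FC(F)(F)OC[C:1]#[CH:6]>>C=CC[n:8]1[n:3][n:4][cH:6][c:1]1COC(F)(F)F`

`C=CC[N:8]=[N+:3]=[N-:4].COC(=O)OC[C:1]#[CH:6]>>C=CC[n:8]1[n:3][n:4][cH:6][c:1]1COC(=O)OC`

The pair shown is made of two reactions of a single class: from left to right as drawn, a 1,3-dipolar cycloaddition of an azide to an alkyne each time.

The trifluoromethoxy member and the methoxycarbonyloxy member have the same azide on the left-hand side: allyl azide, with the nitrogen chain N8, N3, N4 and the allyl group on N8. Its partner in each is a terminal alkyne, in which a triple bond joins C1 and C6, C6 carries a hydrogen and C1 carries a methylene carbon. The right-hand side of each reaction is one molecule, built on a five-membered triazole ring. Two bonds stand on the right-hand side that the left-hand side lacks, the same two in both members: N8-C1 forms and N4-C6 forms, closing the ring N8, N3, N4, C6, C1. No drawn connection between two atoms is gone. What is gone is the triple bond between C1 and C6, now neighbours in the ring, and the formal charges, positive on N3 and negative on N4. The one changed group is the trifluoromethoxy group in the first member and the methoxycarbonyloxy group in the second. On the left-hand side its oxygen is bonded to the methylene carbon on C1, so the group sits further off from the atoms whose bonds change, one carbon away from C1. On the right-hand side the same methylene carbon links it to C1, now a ring atom bonded to N8.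

Both reaction energies are defined alike: the difference between the separate, relaxed molecules of the two sides, with the left-hand side subtracted; what is compared throughout is the electronic reaction energy in the gas phase; which member has the lower, that is the more negative, reaction energy is said only for differences above 1.0 kcal/mol; reactants and products keep the structures optimised at B3LYP-D3(BJ)/def2-SVP, at whichever level their energy is computed. The trifluoromethoxy member has a reaction energy of -72.5 kcal/mol at B3LYP/def2-SVP, the methoxycarbonyloxy member one of -70.9 kcal/mol; the two differ by 1.6 kcal/mol, with the trifluoromethoxy member the lower. At B3LYP-D3(BJ)/def2-SVP the reaction energy of the trifluoromethoxy member is -79.4 kcal/mol and that of the methoxycarbonyloxy member -80.7 kcal/mol, so that the methoxycarbonyloxy member lies 1.3 kcal/mol lower. The difference, the methoxycarbonyloxy member's reaction energy less the trifluoromethoxy member's, is what a formal exchange would cost or give: the methoxycarbonyloxy member's reaction forwards together with the trifluoromethoxy member's backwards. On going from B3LYP/def2-SVP to B3LYP-D3(BJ)/def2-SVP the reaction energy of the trifluoromethoxy member shifts by -6.9 kcal/mol, the one of the methoxycarbonyloxy member by -9.8 kcal/mol; the difference reads +1.6 kcal/mol at B3LYP/def2-SVP and -1.3 kcal/mol at B3LYP-D3(BJ)/def2-SVP and so changes by 2.9 kcal/mol. For this class the count runs over 420 pairs, which draw on 327 reactions: this change of level shifts a reaction energy by 6.4 kcal/mol and the difference within a pair by 0.5 kcal/mol, median sizes; in eight pairs out of ten the difference changes by at most 1.0 kcal/mol; for the 267 pairs that can be ranked at B3LYP/def2-SVP, the ranking at B3LYP-D3(BJ)/def2-SVP is the same in 229, reversed in 3 and too close to call in 35; this pair was itself counted. On a further pair from this class, the difference at B3LYP-D3(BJ)/def2-SVP can be put equal to the one at B3LYP/def2-SVP, a rule that is off by 1.0 kcal/mol or less eight times out of ten; in 229 of the 267 ranked pairs the lower member stays the same; one reaction energy alone shifts by 6.4 kcal/mol in the median, at least double the 0.5 kcal/mol of a difference; the 1.0 kcal/mol reflects how the differences scatter, not how accurate either level is. Held against that rule, this pair's difference changes by 2.9 kcal/mol, outside the rule's 1.0 kcal/mol; and the lower reaction energy passes from the trifluoromethoxy member to the methoxycarbonyloxy member between B3LYP/def2-SVP and B3LYP-D3(BJ)/def2-SVP.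

How often such an estimate holds was counted on some computed cases of the class; for further cases it may hold less often.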